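The ethyl member is drawn as `CC[C:5](C)=[C:6]=O.CC(C)[CH:4]=[O:1]>>CC[C@:5]1(C)[C:6](=O)[O:1][C@H:4]1C(C)C`, the chloro member as `C[C:5](Cl)=[C:6]=O.CC(C)[CH:4]=[O:1]>>CC(C)[C@@H:4]1[C@@:5](C)(Cl)[C:6](=O)[O:1]1`.

The two reactions shown share their class: either one, taken from left to right as drawn, is a [2+2] cycloaddition of a ketene with a carbonyl compound to a beta-lactone.

Both members have the same aldehyde on the left-hand side: its carbonyl carbon C4 carries an isopropyl group and a hydrogen, and its carbonyl oxygen is O1. Beside the aldehyde stands a ketene, in which C5 is double-bonded to C6 and carries a methyl group, while C6 carries a terminal oxygen. The right-hand side of each member is a single molecule with a four-membered ring. C5, C6, O1 and C4 make up that ring, in this sequence around it. The bonds new to the right-hand side are C5-C4 and C6-O1. The double bonds C5-C6 and C4-O1 of the left-hand side are gone: each drops to a single bond, and both are now ring bonds. The one group that is changed is the second group on C5: an ethyl group in the ethyl member, a chlorine atom in the chloro member. On both sides it sits directly on C5, an atom whose bonds change; on the right-hand side, that atom is the ring carbon bonded to C4 and C6.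

Which member has the lower, that is the more negative, reaction energy is said only for differences above 1.0 kcal/mol; the four reaction energies are electronic energies, computed for the gas phase; the four numbers rest on the structures optimised at B3LYP-D3(BJ)/def2-SVP; a reaction energy is, for both members, the difference between the separate, relaxed molecules of the two sides, left-hand side subtracted from right-hand side.

The reaction energies at B3LYP/def2-SVP are -27.3 kcal/mol (the ethyl member) and -31.5 kcal/mol (the chloro member): a difference of 4.2 kcal/mol, and the chloro member lies lower.

At B3LYP-D3(BJ)/def2-SVP the ethyl member shows a reaction energy of -34.7 kcal/mol, the chloro member one of -38.3 kcal/mol; the chloro member's reaction energy is the lower of the two, by 3.6 kcal/mol.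

Subtracting the ethyl member's reaction energy from the chloro member's gives the energy of a formal exchange: the chloro member's reaction forwards, the ethyl member's backwards.

From B3LYP/def2-SVP to B3LYP-D3(BJ)/def2-SVP, -7.4 kcal/mol is the shift of the ethyl member's reaction energy and -6.8 kcal/mol that of the chloro member's; the difference was -4.2 kcal/mol and becomes -3.6 kcal/mol: a change of 0.6 kcal/mol.

In this class, where 461 pairs of 357 reactions are counted, this change of level shifts a reaction energy by 5.4 kcal/mol and the difference within a pair by 0.9 kcal/mol, median sizes; in eight pairs out of ten the difference changes by at most 1.5 kcal/mol; for the 396 pairs that can be ranked at B3LYP/def2-SVP, the ranking at B3LYP-D3(BJ)/def2-SVP is the same in 379, reversed in none and too close to call in 17; this pair was itself counted.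

Looking ahead to the next pair of this class, estimate the difference at B3LYP-D3(BJ)/def2-SVP by the one at B3LYP/def2-SVP; eight times out of ten the two lie within 1.5 kcal/mol; the ranking is kept in 379 of 396 ranked pairs; single reaction energies are shifted at least twice as much, 5.4 kcal/mol against 0.9 kcal/mol in the median; agreement between the two settings is counted; the accuracy of either level is a separate matter.

This pair: a change of 0.6 kcal/mol in the difference, within the 1.5 kcal/mol that covers eight pairs in ten; at B3LYP/def2-SVP as at B3LYP-D3(BJ)/def2-SVP, the lower reaction energy belongs to the chloro member.

How often such an estimate holds was counted on some computed cases of the class; for further cases it may hold less often.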